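I start with what is drawn. One molecule is `[CH:3]#[N+:5][NH-:6]`: three heavy atoms in a row, C3, N5, N6. C3 carries one hydrogen. N5 bears the formal positive charge, N6 the formal negative charge and one hydrogen.

The other molecule is `CC(=O)N(C)[C:2](C)=[CH2:4]`. C4 is a plain methylene end. C2 carries a methyl group and the nitrogen of an amide that has a methyl group of its own and an acetyl group.

Now the product, `CC(=O)N(C)[C@:2]1(C)[CH:3]=[N:5][NH:6][CH2:4]1`. I trace its ring: C2, C3, N5, N6, C4, back to C2. Two bonds form. C3-C2 is a new bond. N6-C4 is a new bond. C2-C4 drops to a single bond. C3-N5 drops to a double bond. C2 keeps its methyl group and its amide nitrogen and now has four different neighbours, so it is a stereocentre as drawn.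

At the saddle point the reacting atoms form a ring of five atoms. I commit to that as the step.

The saddle point and the minima on both sides were optimised at B3LYP-D3(BJ)/def2-SVP. Every other level is a single point on those geometries. How high is the barrier at the geometry's own level? What does each of the other levels give for it?

The convention comes in here: barriers are counted from the separated molecules; unless something else is named they are given in electronic energy, in the gas phase, at B3LYP-D3(BJ)/def2-SVP.

In the calculation, the barrier in electronic energy above the separated molecules in the gas phase, always with the saddle point and the minima on both sides as optimised at B3LYP-D3(BJ)/def2-SVP, comes to 9.5 kcal/mol at B3LYP-D3(BJ)/def2-SVP, 12.3 kcal/mol at B3LYP-D3(BJ)/def2-TZVP, 11.8 kcal/mol at M06-2X/6-311+G(d,p), 14.3 kcal/mol at M06-2X/def2-TZVP, 12.9 kcal/mol at ωB97X-D/6-311+G(d,p) and 15.1 kcal/mol at ωB97X-D/def2-TZVP.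

Next I ask for the energy of the whole reaction. The geometry's own level yields a reaction energy in electronic energy between the separate, relaxed molecules of the two sides at B3LYP-D3(BJ)/def2-SVP in the gas phase that comes to -56.6 kcal/mol.

Now each shift, in the same order of levels. I begin with the geometry's own functional: set against B3LYP-D3(BJ)/def2-SVP, B3LYP-D3(BJ)/def2-TZVP//B3LYP-D3(BJ)/def2-SVP raises the barrier, counted from the separated molecules, by 2.7 kcal/mol, both in electronic energy in the gas phase.

For the next level, set against B3LYP-D3(BJ)/def2-SVP, M06-2X/6-311+G(d,p)//B3LYP-D3(BJ)/def2-SVP raises the barrier, counted from the separated molecules, by 2.3 kcal/mol, both in electronic energy in the gas phase.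

Then, set against B3LYP-D3(BJ)/def2-SVP, M06-2X/def2-TZVP//B3LYP-D3(BJ)/def2-SVP raises the barrier, counted from the separated molecules, by 4.7 kcal/mol, both in electronic energy in the gas phase.

On to the fifth level: set against B3LYP-D3(BJ)/def2-SVP, ωB97X-D/6-311+G(d,p)//B3LYP-D3(BJ)/def2-SVP raises the barrier, counted from the separated molecules, by 3.4 kcal/mol, both in electronic energy in the gas phase.

And for the sixth level, set against B3LYP-D3(BJ)/def2-SVP, ωB97X-D/def2-TZVP//B3LYP-D3(BJ)/def2-SVP raises the barrier, counted from the separated molecules, by 5.6 kcal/mol, both in electronic energy in the gas phase.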